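`COC(OC)[C@H:4]1[C:3](OC)=[C:8](OC)[C:5]1=O`

A dimethoxymethyl group and a hydrogen sit on C4 of `CO[C:8]1=[C:3](OC)[C@H:4](C(OC)OC)[C:5]1=O`, methoxy groups sit on the neighbouring C3 and on C8, and C5 carries the carbonyl oxygen; the change as a whole is drawn as `COC(OC)[C@H:4]1[C:3](OC)=[C:8](OC)[C:5]1=O>>COC(OC)/[CH:4]=[C:3](\OC)[C:8](OC)=[C:5]=O`. The step drawn here, read from left to right, is an electrocyclic ring opening of a cyclobutenone to a vinylketene.

The reactant is built on a ring of four carbons, C3, C4, C5 and C8, with a double bond between C3 and C8 and a ketone carbonyl at C5. C5 is bonded to C4 on one side and to C8 on the other, and C4 closes the ring through its bond to C3. C4 is the one saturated carbon of the ring and the one ring carbon that bears a hydrogen. Its dimethoxymethyl group is attached through a carbon that lies outside the ring and holds two methoxy groups and a hydrogen; that carbon has the same neighbours on both sides of the arrow. The methoxy groups on C3 and C8 likewise stay on their carbons.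

One bond breaks: C5-C4 is lost, and the ring opens. C5-C8 rises to a double bond, C3-C4 rises to a double bond, and C8-C3 drops to a single bond. In `CO[C:8](=[C:5]=O)/[C:3](=[CH:4]/C(OC)OC)OC`, C5 is the ketene carbon, doubly bonded to C8 and to its oxygen, while C4 now stands at the end of a carbon-carbon double bond.

Geometries from B3LYP-D3(BJ)/def2-SVP; on them electronic energies in the gas phase, barriers from the reactant at its lowest located minimum. 26.5 kcal/mol at B3LYP-D3(BJ)/def2-SVP, 24.0 kcal/mol at B3LYP-D3(BJ)/def2-TZVP: this step's barrier moves by -2.5 kcal/mol between the two. The 578 steps of its class computed alike show -1.3 kcal/mol in the median for that change, eight of ten between -2.1 kcal/mol and -0.7 kcal/mol: this step lies under the lower end of that span. A next step of this class computed alike: its barrier at B3LYP-D3(BJ)/def2-SVP plus the class's median, give or take 0.8 kcal/mol, is what to expect at B3LYP-D3(BJ)/def2-TZVP: it held in eight of ten or more of these steps. This step's own sum, 25.2 kcal/mol, misses its barrier at B3LYP-D3(BJ)/def2-TZVP by 1.2 kcal/mol: more than the allowance.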